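Look at the drawing with me: `CN(C)C(=O)[CH2:6][CH2:9][O:1][C:4](C)=[O:2]>>C[C:4]([OH:2])=[O:1].CN(C)C(=O)[CH:6]=[CH2:9]`. Which groups sit on the reacting atoms? C6 carries the dimethylamide carbonyl, the named hydrogen H6 and one further hydrogen. Its neighbour C9 is a methylene that carries the ester oxygen O1, and C4, the ester carbon, carries a methyl group. The step drawn here, read from left to right, is an ester pyrolysis (syn elimination of an acid from a carboxylic or carbonic ester). What stands on the left? It is `C[C:4](=[O:2])[O:1][CH2:9][CH2:6]C(=O)N(C)C`, an acetate ester and a dimethylamide in one molecule. And what do you get on the right? You get two molecules: `C[C:4](=[O:1])[OH:2]`, which is acetic acid, and `[CH2:9]=[CH:6]C(=O)N(C)C`, the dimethylamide of acrylic acid. Which bonds are gone? You lose C9-O1, which held the ester oxygen on the methylene, and you lose H6-C6. Which bond is new? That is H6-O2: H6 passes from C6 to O2, the carbonyl oxygen of the ester. And between the atoms that remain joined? C6-C9 rises to a double bond, the alkene of the product amide. O1-C4 rises to a double bond, and C4-O2 drops to a single bond, which makes O2 the hydroxyl oxygen of acetic acid. One set of geometries, optimised at B3LYP-D3(BJ)/def2-SVP, serves both levels; the comparison is of electronic energies in the gas phase; each reaction energy is taken between the separate, relaxed molecules of the two sides. This step's reaction energy reads 20.7 kcal/mol at B3LYP-D3(BJ)/def2-SVP and 18.9 kcal/mol at ωB97M-V/def2-TZVP; that is a shift of -1.8 kcal/mol. Within the class, over 220 counted steps, the same change of level shifts the reaction energy by -2.0 kcal/mol in the median, by -3.3 kcal/mol to -0.9 kcal/mol in eight of ten; this step, one of those counted, lies inside that span. Given a further step of the class, the reaction energy at ωB97M-V/def2-TZVP is estimated as the one at B3LYP-D3(BJ)/def2-SVP less 2.0 kcal/mol, with a margin of 1.3 kcal/mol, that span's farthest reach from its median; the margin is on the shift between the two levels alone, not on how accurate either level is. Worked on this step, 20.7 kcal/mol less 2.0 kcal/mol makes 18.7 kcal/mol; the value computed at ωB97M-V/def2-TZVP is 18.9 kcal/mol, a gap of 0.2 kcal/mol, inside the margin.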